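At the reactant end of the path every bond stands as drawn on the left of this scheme: `CC(=O)O[CH2:5][C:6]1([Se@@:2](C)=[O:8])CCC1>>CC(=O)O[CH:5]=[C:6]1CCC1.C[Se:2][OH:8]`. The step drawn here, read from left to right, is a selenoxide syn elimination.

Read the left side with care, the way you read a route before ordering reagents. The reactant is `CC(=O)O[CH2:5][C:6]1([Se@@:2](C)=[O:8])CCC1`. Its ester group is joined through a methylene carbon to a four-membered carbon ring. C5 is that methylene carbon: it holds the ester oxygen and two hydrogens, one of them H5. C6 is the ring carbon next to it, and it carries Se2. Se2 in turn holds a methyl group and the oxygen O8.

Now the right side. One product is `CC(=O)O[CH:5]=[C:6]1CCC1`, which keeps the ester group. The ring there still has its four carbons. The other product is `C[Se:2][OH:8]`: Se2 leaves with its methyl group and with O8, and O8 now carries the former H5. Reading across the arrow, H5-C5 breaks, C6-Se2 breaks and H5-O8 forms. C5-C6 rises to a double bond, and Se2-O8 drops to a single bond. H5 starts on C5, and the oxygen that receives it is bonded to Se2, which is bonded to C6, the neighbour of C5.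

Two conventions apply to the numbers from here on. What follows is electronic energy at B3LYP-D3(BJ)/def2-SVP in the gas phase, with each barrier counted from the minimum at the reactant end of the path, wherever nothing else is named. The bond orders are of Wiberg's kind, in the IAO basis. Along the path the bonds change in one stage.

Three bonds are worth watching on the way: H5-O8, H5-C5 and C6-Se2. 26% of the way along the stretch of the path in which the bonds change, the electronic energy at B3LYP-D3(BJ)/def2-SVP in the gas phase lies 10.0 kcal/mol above the minimum at the reactant end of the path; H5-O8 measures 1.66 Å (bond order 0.13), H5-C5 measures 1.13 Å (0.79), C6-Se2 measures 2.39 Å (0.63).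

Where does the transition state lie? The transition state comes at 49% of the stretch of the path in which the bonds change.

Is that early or late? Early or late is judged here by the bond orders: on average the three forming and breaking bonds have come 48% of their way at the transition state (early under 40%, late over 60%), which makes it central; the place on the way, in per cent of the stretch, is a second measure.

How high is the climb? The calculation gives a barrier that comes to 16.9 kcal/mol in electronic energy above the minimum at the reactant end of the path at B3LYP-D3(BJ)/def2-SVP in the gas phase. Beside it stands a barrier that comes to 24.7 kcal/mol in electronic energy above the minimum at the reactant end of the path at ωB97M-V/def2-TZVP//B3LYP-D3(BJ)/def2-SVP in the gas phase.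

Now look again at H5, and at C6-Se2. 73% of the way along the stretch of the path in which the bonds change, the electronic energy at B3LYP-D3(BJ)/def2-SVP in the gas phase lies 8.2 kcal/mol above the minimum at the reactant end of the path; H5-O8 measures 1.00 Å (bond order 0.75), H5-C5 measures 1.76 Å (0.12), C6-Se2 measures 2.62 Å (0.18).

Mind you, the point at 73% of that stretch is not the path's end: its energy stands 20.6 kcal/mol above the minimum at the product end of the path. The step as a whole comes with a -12.4 kcal/mol reaction energy in electronic energy between the minima at the two ends of the path at B3LYP-D3(BJ)/def2-SVP in the gas phase.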